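I start from the drawing: `COC(=O)Oc1ccc(-[n:7]2[n:9][n:2][c:5](C)[n:3]2)cc1>>COC(=O)Oc1ccc([N-:7][N+:3]#[C:5]C)cc1.[N:9]#[N:2]`. On the left stands a single molecule, a tetrazole: a five-membered ring of four nitrogens and one carbon, neutral as drawn. The ring nitrogen N7 carries a benzene ring, and the ring carbon C5 carries a methyl group. On that benzene ring, para to N7, sits a methyl carbonate group, joined through one of its oxygens. N9, N2 and N3 carry no group at all. The step drawn here, read from left to right, is a loss of dinitrogen from a 2-substituted tetrazole to a nitrile imine. The right side holds two molecules. One is dinitrogen, built from N9 and N2, the pair of adjacent nitrogens that lies between N7 and C5 in the ring. The other is the nitrile imine, an open chain drawn with a formal negative charge on N7 and a formal positive charge on N3. Two bonds are gone on the right: C5-N2 and N7-N9. Breaking them opens the tetrazole ring and releases N9 and N2 as one unit. No bond on the right joins two atoms that were apart on the left. C5-N3 and N9-N2 are both ring bonds on the left, and on the right each is drawn as a triple bond. Everything here is at B3LYP-D3(BJ)/def2-SVP in the gas phase, the geometries and harmonic frequencies too; for both reaction energies the reactant side's energy is taken off the product side's: a difference between the separate, relaxed molecules of the two sides; in this class one molecule becomes two. This step's reaction energy: 21.7 kcal/mol in electronic energy, 16.6 kcal/mol with zero-point energy; the correction is -5.1 kcal/mol. The correction is a change in zero-point energy, the energy that every vibration keeps even at absolute zero: two molecules made from one have fewer vibrations together than the one had. Whatever the class, over 8,144 computed steps in which one molecule becomes two, the largest with 24 non-hydrogen atoms, the middle one of the corrections is -3.8 kcal/mol; four in five stay between -5.0 kcal/mol and -2.4 kcal/mol; a step of an unknown class can go by this: take 3.8 kcal/mol off its electronic reaction energy, give or take 1.4 kcal/mol. The 274 steps counted for this class have their median correction at -5.2 kcal/mol, and four in five of the corrections lie between -5.4 kcal/mol and -4.8 kcal/mol; this step lies inside that range. For a further step of the class: take 5.2 kcal/mol off its electronic reaction energy to obtain the one with zero-point energy; margin 0.4 kcal/mol, that range's farthest reach from its median; it is the correction's spread that the margin measures: how accurate the reaction energy is at this level is another matter. Worked on this step, the rule by the count of molecules gives 17.9 kcal/mol; computed: 16.6 kcal/mol; 1.3 kcal/mol apart, inside the count's margin of 1.4 kcal/mol. The class's rule, worked likewise: 21.7 kcal/mol less 5.2 kcal/mol gives 16.5 kcal/mol, 0.1 kcal/mol from the computed 16.6 kcal/mol, inside the class's margin of 0.4 kcal/mol; of the two the class's rule lands nearer.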